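`FC(F)(F)[C:1](=[CH2:3])/[C:5](F)=[CH:2]\[CH3:4]`

Let us stand at the board and read the drawing before anything else. C1 carries the trifluoromethyl group and is doubly bonded to the methylene end C3. Next to C1 stands C5, which bears a fluorine and is doubly bonded to C2. C2 carries the methyl carbon C4, and H4 is one of the hydrogens on C4. We write the whole step down: `FC(F)(F)[C:1](=[CH2:3])/[C:5](F)=[CH:2]\[CH3:4]>>FC(F)(F)/[C:1]([CH3:3])=[C:5](\F)[CH:2]=[CH2:4]`.

Now we walk along the chain of five carbons: C3, C1, C5, C2, C4. H4 starts at one end of this chain and stands on the other end in the product. The C4-H4 bond breaks and the new bond H4-C3 forms. Along the way, C1-C3 drops to a single bond and C5-C1 rises to a double bond, while C2-C5 drops to a single bond and C4-C2 rises to a double bond. The trifluoromethyl group stays on C1 and the fluorine stays on C5.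

As drawn, from left to right, this step is a [1,5]-sigmatropic hydrogen shift.

We located the saddle point and the minima on both sides at B3LYP-D3(BJ)/def2-SVP, and every other level here is a single point on those structures. Two questions are open for us. What does each of the other levels do to the barrier, and how high does the barrier stand at each of them? We fix our convention now.

Unless something else is named, barriers are counted from the minimum at the reactant end of the path and given in electronic energy, in the gas phase, at B3LYP-D3(BJ)/def2-SVP.

We begin with the two levels that share a basis set. Set against B3LYP-D3(BJ)/def2-SVP, B3LYP/6-31G(d)//B3LYP-D3(BJ)/def2-SVP raises the barrier, counted from the minimum at the reactant end of the path, by 2.2 kcal/mol; both barriers are in electronic energy in the gas phase. Set against B3LYP-D3(BJ)/def2-SVP, M06-2X/6-31G(d)//B3LYP-D3(BJ)/def2-SVP raises the barrier, counted from the minimum at the reactant end of the path, by 4.0 kcal/mol; both barriers are in electronic energy in the gas phase.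

Next we take the level that keeps the basis set of the geometry's own level. Set against B3LYP-D3(BJ)/def2-SVP, PBE0-D3(BJ)/def2-SVP//B3LYP-D3(BJ)/def2-SVP lowers the barrier, counted from the minimum at the reactant end of the path, by 1.8 kcal/mol; both barriers are in electronic energy in the gas phase.

One level remains on our list. Set against B3LYP-D3(BJ)/def2-SVP, ωB97M-V/def2-TZVP//B3LYP-D3(BJ)/def2-SVP raises the barrier, counted from the minimum at the reactant end of the path, by 4.6 kcal/mol; both barriers are in electronic energy in the gas phase.

Now we write the barriers themselves on the board, with the geometry's own level at the head and the others in the same order. One set of structures, the saddle point and the minima on both sides as optimised at B3LYP-D3(BJ)/def2-SVP, gives a barrier in electronic energy above the minimum at the reactant end of the path in the gas phase of 33.6 kcal/mol at B3LYP-D3(BJ)/def2-SVP, 35.8 kcal/mol at B3LYP/6-31G(d), 37.6 kcal/mol at M06-2X/6-31G(d), 31.8 kcal/mol at PBE0-D3(BJ)/def2-SVP and 38.2 kcal/mol at ωB97M-V/def2-TZVP.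

We turn to the two ends of the path and keep the same order of levels. We start from a reaction energy of 0.4 kcal/mol in electronic energy between the minima at the two ends of the path at B3LYP-D3(BJ)/def2-SVP in the gas phase. Next on the board stand a reaction energy of 0.5 kcal/mol in electronic energy between the minima at the two ends of the path at B3LYP/6-31G(d)//B3LYP-D3(BJ)/def2-SVP in the gas phase and a reaction energy of 0.5 kcal/mol in electronic energy between the minima at the two ends of the path at M06-2X/6-31G(d)//B3LYP-D3(BJ)/def2-SVP in the gas phase. The remaining two entries are a reaction energy of 0.4 kcal/mol in electronic energy between the minima at the two ends of the path at PBE0-D3(BJ)/def2-SVP//B3LYP-D3(BJ)/def2-SVP in the gas phase and a reaction energy of 0.5 kcal/mol in electronic energy between the minima at the two ends of the path at ωB97M-V/def2-TZVP//B3LYP-D3(BJ)/def2-SVP in the gas phase.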